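I start from the drawing: `COc1ccccc1[C:9]1=[CH:1][C@@H:4](C)[N:2]=[N:5][CH2:7]1>>COc1ccccc1[C:9](/[CH:1]=[CH:4]/C)=[CH2:7].[N:2]#[N:5]`. As drawn, from left to right, this step is a retro-Diels-Alder loss of dinitrogen from a 3,6-dihydropyridazine to a diene. The forecaster thought first of the two nitrogens leaving as dinitrogen. It reasoned that a very stable dinitrogen and a diene conjugated with the aryl ring would give a large driving force.

Now I commit to the atoms. The drawn reactant has a six-membered ring. It runs through C9, C1, C4, N2, N5 and C7. C9 carries the methoxyphenyl group. C4 carries a methyl group. C7 is a methylene. C9 and C1 share the double bond between carbons. N2 and N5 share the double bond between nitrogens. Two bonds break: C4-N2 and C7-N5. N5-N2 rises to a triple bond. C4-C1 rises to a double bond. C9-C7 rises to a double bond too. C1-C9 drops to a single bond. That is my map, and I stay with it.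

What about the two breaking bonds? The forecaster judged that they would differ. It reasoned that loosening C4-N2 would leave charge and spin on a better-substituted carbon. It expected C4-N2 to be the more stretched bond. It thought that conjugation with the aryl ring would help only as the C9-C7 double bond appeared. It concluded that C7-N5 would stretch less than C4-N2. Both would still be stretched beyond a normal single bond and short of separation.

Where on the path would the saddle point sit? The forecaster reasoned that such a strong driving force should pull the transition state toward the reactant. It also reasoned that two stretched bonds and a flattening ring should push the other way. It concluded that the transition state would be central.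

How high would the climb be? The forecaster thought that mild heating would be enough to expel dinitrogen from this ring. It inferred a barrier from that. It reasoned that the aryl conjugation and the methyl group would lower the barrier a little.

I turn to the calculation now, one item at a time. I start with the bond at C4. Its stretch runs from a C4-N2 distance of 1.51 Å at the reactant end of the path to a C4-N2 distance of 1.89 Å at the transition state. The forecast of 2.20 Å for C4-N2 came out 0.31 Å too long. Next I take the bond at C7. The path carries it from a C7-N5 distance of 1.50 Å at the reactant end of the path to a C7-N5 distance of 1.77 Å at the transition state. The forecast of 2.00 Å for C7-N5 came out 0.23 Å too long.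

Now the energy. Energies are given in electronic energy at ωB97M-V/def2-TZVP//B3LYP-D3(BJ)/def2-SVP in the gas phase, unless something else is named, and a barrier is counted from the reactant at its lowest located minimum. The two sides of the drawing stand apart by a reaction energy of -34.4 kcal/mol in electronic energy between the separate, relaxed molecules of the two sides at ωB97M-V/def2-TZVP//B3LYP-D3(BJ)/def2-SVP in the gas phase. For the climb I take a 14.3 kcal/mol barrier in electronic energy above the reactant at its lowest located minimum at ωB97M-V/def2-TZVP//B3LYP-D3(BJ)/def2-SVP in the gas phase. The blind forecast of 30.0 kcal/mol for the barrier in electronic energy above the reactant at its lowest located minimum at ωB97M-V/def2-TZVP//B3LYP-D3(BJ)/def2-SVP in the gas phase came out 15.7 kcal/mol too high.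

One convention comes next: by bond order is meant the Wiberg bond order in the IAO basis, by charge the IAO charge, at B3LYP-D3(BJ)/def2-SVP. How far have the bonds come? The two breaking bonds show a C4-N2 bond order of 0.54 at the transition state and a C7-N5 bond order of 0.64. Between the nitrogens I read an N5-N2 bond order of 2.33. Along the carbons I read a C4-C1 bond order of 1.29, a C9-C7 bond order of 1.23 and a C1-C9 bond order of 1.51. C4-N2 has made 42% of its change in bond order, and C7-N5 has made 34% of its change in bond order. On average the two breaking bonds stand at 38% of their change in bond order. The calculation also has a synchronicity of 0.89 at the transition state. Along the path the bonds change in one stage. The blind forecast that the transition state would be central does not hold: the transition state is early.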